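Which bonds have to be made, and which broken, in `C/[N+:2]([CH2-:8])=[CH:7]/[C:9](C)=O.c1coc(C[C:6]#[CH:5])n1>>C[N:2]1[CH2:8][C:6](Cc2ncco2)=[CH:5][C@@H:7]1[C:9](C)=O`? Two bonds form, C7-C5 and C8-C6, and the drawing marks none that breaks. In `[CH2-:8]/[N+:2](C)=[CH:7]\[C:9](C)=O` the positive formal charge stands on N2 and the negative one on C8, while C5 and C6 are the two ends of the triple bond in `[CH:5]#[C:6]Cc1ncco1`. N2-C7 drops from a double to a single bond, and C5-C6 stands as a double bond in `C[C:9](=O)[C@H:7]1[CH:5]=[C:6](Cc2ncco2)[CH2:8][N:2]1C`, whose five-membered ring runs through N2, C8, C6, C5 and C7. C7 carries the acetyl group through C9, and C6 carries the methylene group that leads to the oxazole ring. The step drawn here, read from left to right, is a 1,3-dipolar cycloaddition of an azomethine ylide to an alkyne.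

A sceptic asks next where any energy for this step comes from. The saddle point and the minima on both sides were optimised at B3LYP-D3(BJ)/def2-SVP in gas phase, and at the saddle point the acetyl carbonyl group is s-cis to the reacting N2-C7 double bond. Every other level named here is a single point on those same structures. Three things stay open. How high does the saddle point stand? Does the answer depend on the zero it is counted from? What number does each level put on it?

Energies are given in electronic energy at B3LYP-D3(BJ)/def2-SVP in the gas phase and a barrier is counted from the separated molecules, unless something else is named. For the height above the two molecules at a distance, the calculation arrives at a barrier of 0.7 kcal/mol in electronic energy above the separated molecules at B3LYP-D3(BJ)/def2-SVP in the gas phase. A second zero is open, and from there the step has a barrier of 9.6 kcal/mol in electronic energy above the complex of the two partners at B3LYP-D3(BJ)/def2-SVP in the gas phase. How wide is the gap between the two counts? Counted from the complex of the two partners the barrier in electronic energy at B3LYP-D3(BJ)/def2-SVP in the gas phase is 8.9 kcal/mol higher than counted from the separated molecules. Keep basis-set superposition in mind: with a double-zeta basis, partners that sit close use each other's basis functions, so the complex and the saddle point both come out a few kcal/mol too low relative to the separated molecules.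

Now the single points, each on the structures already in hand. One of them yields a barrier of 4.6 kcal/mol in electronic energy above the separated molecules at ωB97M-V/def2-TZVP//B3LYP-D3(BJ)/def2-SVP in the gas phase. The other one yields a barrier of 4.8 kcal/mol in electronic energy above the separated molecules at ωB97X-D/6-311+G(d,p)//B3LYP-D3(BJ)/def2-SVP in the gas phase.

What of the far end of the step, the relaxed product set against the relaxed starting molecules? At the level of the optimisation the step has a reaction energy that comes to -70.8 kcal/mol in electronic energy between the separate, relaxed molecules of the two sides at B3LYP-D3(BJ)/def2-SVP in the gas phase. The single points have a reaction energy that comes to -73.2 kcal/mol in electronic energy between the separate, relaxed molecules of the two sides at ωB97M-V/def2-TZVP//B3LYP-D3(BJ)/def2-SVP in the gas phase, and a reaction energy that comes to -74.2 kcal/mol in electronic energy between the separate, relaxed molecules of the two sides at ωB97X-D/6-311+G(d,p)//B3LYP-D3(BJ)/def2-SVP in the gas phase.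

How far apart do the barriers lie, level by level? With B3LYP-D3(BJ)/def2-SVP as the reference, ωB97M-V/def2-TZVP//B3LYP-D3(BJ)/def2-SVP gives a barrier, counted from the separated molecules, that is 3.9 kcal/mol higher, in electronic energy in the gas phase. And for the remaining single point, with B3LYP-D3(BJ)/def2-SVP as the reference, ωB97X-D/6-311+G(d,p)//B3LYP-D3(BJ)/def2-SVP gives a barrier, counted from the separated molecules, that is 4.1 kcal/mol higher, in electronic energy in the gas phase.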